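`CO/[CH:2]=[CH:9]/[CH:7]=[CH2:8].CC(=O)OC[CH:4]=[O:5]`

The ring in which the bonds change has six atoms, C2, C9, C7, C8, C4 and O5, in the step `CO/[CH:2]=[CH:9]/[CH:7]=[CH2:8].CC(=O)OC[CH:4]=[O:5]>>CO[C@@H:2]1[CH:9]=[CH:7][CH2:8][C@H:4](COC(C)=O)[O:5]1`. The step drawn here, read from left to right, is a hetero-Diels-Alder reaction of a diene with a heterodienophile. Two bonds form, C8-C4 and C2-O5. C4-O5 drops to a single bond, C8-C7 drops to a single bond, and C9-C2 drops to a single bond, while C7-C9 rises to a double bond. The product `CO[C@@H:2]1[CH:9]=[CH:7][CH2:8][C@H:4](COC(C)=O)[O:5]1` is a six-membered ring with one oxygen atom, O5, which joins C2, the carbon bearing the methoxy group, to C4, the carbon bearing the acetoxymethyl group. The transition state is endo, with acetoxymethyl as the reference group.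

How high does this saddle point stand above the two separated molecules? Which number answers that question when the kind of energy changes? And how far does the answer move when the same geometries are taken to other levels?

Throughout, the level is ωB97M-V/def2-TZVP//B3LYP-D3(BJ)/def2-SVP in the gas phase, the energies are given in electronic energy and a barrier is counted from the separated molecules, unless something else is named. The calculation arrives at a barrier of 16.1 kcal/mol at ωB97M-V/def2-TZVP//B3LYP-D3(BJ)/def2-SVP in the gas phase, in electronic energy, above the separated molecules. Next in line comes a barrier of 18.1 kcal/mol at ωB97M-V/def2-TZVP//B3LYP-D3(BJ)/def2-SVP in the gas phase, in electronic energy with zero-point energy, above the separated molecules. Enthalpy gives a barrier of 17.4 kcal/mol at ωB97M-V/def2-TZVP//B3LYP-D3(BJ)/def2-SVP in the gas phase, in enthalpy, above the separated molecules. For free energy, the harmonic treatment gives a barrier of 31.0 kcal/mol at ωB97M-V/def2-TZVP//B3LYP-D3(BJ)/def2-SVP in the gas phase, in free energy (harmonic, 1 atm), above the separated molecules.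

The treatment of low modes after Grimme gives each vibration an entropy between that of a harmonic oscillator and that of a free rotor, closer to the rotor the softer the vibration, while zero-point energy and enthalpy stay harmonic. Under that treatment the saddle point has a barrier of 32.0 kcal/mol at ωB97M-V/def2-TZVP//B3LYP-D3(BJ)/def2-SVP in the gas phase, in free energy (low modes after Grimme, 1 atm), above the separated molecules. The last choice is the standard state. With the other standard state, the two free-energy values are a barrier of 29.1 kcal/mol at ωB97M-V/def2-TZVP//B3LYP-D3(BJ)/def2-SVP in the gas phase, in free energy (harmonic, 1 M), above the separated molecules and a barrier of 30.1 kcal/mol at ωB97M-V/def2-TZVP//B3LYP-D3(BJ)/def2-SVP in the gas phase, in free energy (low modes after Grimme, 1 M), above the separated molecules.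

The same terms can also be stated as shifts at the level of the geometry. For zero-point energy, at B3LYP-D3(BJ)/def2-SVP in the gas phase, electronic energy with zero-point energy in place of electronic energy raises the barrier, counted from the separated molecules, by 2.0 kcal/mol. For enthalpy, at B3LYP-D3(BJ)/def2-SVP in the gas phase, enthalpy in place of electronic energy raises the barrier, counted from the separated molecules, by 1.3 kcal/mol. For free energy, at B3LYP-D3(BJ)/def2-SVP in the gas phase, free energy (harmonic, 1 atm) in place of electronic energy raises the barrier, counted from the separated molecules, by 14.9 kcal/mol. With both low modes and standard state changed, at B3LYP-D3(BJ)/def2-SVP in the gas phase, free energy (low modes after Grimme, 1 M) in place of electronic energy raises the barrier, counted from the separated molecules, by 14.0 kcal/mol.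

The kind of energy now stays fixed, and the level changes. What do the other levels give for this one saddle point? With the saddle point and the minima on both sides kept as optimised at B3LYP-D3(BJ)/def2-SVP, the barrier in electronic energy above the separated molecules in the gas phase comes to 10.6 kcal/mol at B3LYP-D3(BJ)/def2-SVP, 10.0 kcal/mol at B3LYP-D3(BJ)/6-31G(d), 9.1 kcal/mol at PBE0-D3(BJ)/def2-SVP and 16.1 kcal/mol at ωB97M-V/def2-TZVP. Two of these values can be set against the level of the geometry. For the first, in electronic energy in the gas phase, the change from B3LYP-D3(BJ)/def2-SVP to B3LYP-D3(BJ)/6-31G(d)//B3LYP-D3(BJ)/def2-SVP moves the barrier, counted from the separated molecules, by 0.6 kcal/mol: the two values count as about the same. For the second, in electronic energy in the gas phase, the change from B3LYP-D3(BJ)/def2-SVP to PBE0-D3(BJ)/def2-SVP//B3LYP-D3(BJ)/def2-SVP lowers the barrier, counted from the separated molecules, by 1.5 kcal/mol.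

What remains is where the path leads, to the product with both new bonds in place. The step has a -26.6 kcal/mol reaction energy at B3LYP-D3(BJ)/def2-SVP in the gas phase, in electronic energy, between the minima at the two ends of the path. The step shows a -30.2 kcal/mol reaction energy at ωB97M-V/def2-TZVP//B3LYP-D3(BJ)/def2-SVP in the gas phase, in electronic energy, between the minima at the two ends of the path.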